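`Cl[C:3]#[N+:4][O-:1].FC(F)[C:6](C1CC1)=[O:9]`

Five atoms make up the ring in which the bonds change: C3, N4 and O1 from the nitrile oxide, C6 and O9 from the ketone, as drawn in `Cl[C:3]#[N+:4][O-:1].FC(F)[C:6](C1CC1)=[O:9]>>FC(F)[C@@:6]1(C2CC2)[O:1][N:4]=[C:3](Cl)[O:9]1`. C3 bears chlorine, and C6 bears a difluoromethyl group and a cyclopropyl group. As drawn, from left to right, this step is a 1,3-dipolar cycloaddition of a nitrile oxide to a carbonyl group. Two bonds form, C3-O9 and O1-C6. O9-C6 drops to a single bond. C3-N4, drawn triple in the nitrile oxide, is drawn double in the ring, and the formal charges on N4 and O1 are gone.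

The transition state of this step can be quoted with several barriers, all correct. How high is the barrier in each kind of energy, and where does the count start? Unless something else is named, barriers are counted from the separated molecules and given in electronic energy, in the gas phase, at ωB97M-V/def2-TZVP//B3LYP-D3(BJ)/def2-SVP. In that convention the step has a 9.0 kcal/mol barrier at ωB97M-V/def2-TZVP//B3LYP-D3(BJ)/def2-SVP in the gas phase, in electronic energy, above the separated molecules. Zero-point energy comes next, and the step then shows a 9.7 kcal/mol barrier at ωB97M-V/def2-TZVP//B3LYP-D3(BJ)/def2-SVP in the gas phase, in electronic energy with zero-point energy, above the separated molecules. Enthalpy brings an 8.7 kcal/mol barrier at ωB97M-V/def2-TZVP//B3LYP-D3(BJ)/def2-SVP in the gas phase, in enthalpy, above the separated molecules. The free energy of the same saddle point comes out as a 23.7 kcal/mol barrier at ωB97M-V/def2-TZVP//B3LYP-D3(BJ)/def2-SVP in the gas phase, in free energy (harmonic, 1 atm), above the separated molecules. The barrier, counted from the separated molecules, rises by 14.7 kcal/mol when free energy (harmonic, 1 atm) takes the place of electronic energy at B3LYP-D3(BJ)/def2-SVP in the gas phase. The treatment of low modes after Grimme leaves the step with a 22.7 kcal/mol barrier at ωB97M-V/def2-TZVP//B3LYP-D3(BJ)/def2-SVP in the gas phase, in free energy (low modes after Grimme, 1 atm), above the separated molecules.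

The standard state of a dissolved species is the fixed concentration to which its free energy refers, given as a molarity in place of a gas pressure. On that footing the harmonic treatment yields a 21.8 kcal/mol barrier at ωB97M-V/def2-TZVP//B3LYP-D3(BJ)/def2-SVP in the gas phase, in free energy (harmonic, 1 M), above the separated molecules. The Grimme treatment on the same footing yields a 20.8 kcal/mol barrier at ωB97M-V/def2-TZVP//B3LYP-D3(BJ)/def2-SVP in the gas phase, in free energy (low modes after Grimme, 1 M), above the separated molecules.

The barriers so far start from the separated molecules. A second starting point gives the step a 14.1 kcal/mol barrier at ωB97M-V/def2-TZVP//B3LYP-D3(BJ)/def2-SVP in the gas phase, in electronic energy, above the complex of the two partners. Enthalpy from the same minimum gives a 12.8 kcal/mol barrier at ωB97M-V/def2-TZVP//B3LYP-D3(BJ)/def2-SVP in the gas phase, in enthalpy, above the complex of the two partners. Free energy from that complex gives an 18.0 kcal/mol barrier at ωB97M-V/def2-TZVP//B3LYP-D3(BJ)/def2-SVP in the gas phase, in free energy (harmonic, 1 atm), above the complex of the two partners. With the low modes after Grimme, the same complex gives a 16.2 kcal/mol barrier at ωB97M-V/def2-TZVP//B3LYP-D3(BJ)/def2-SVP in the gas phase, in free energy (low modes after Grimme, 1 atm), above the complex of the two partners.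

Where does the path end? The ring closes with a -40.5 kcal/mol reaction energy at ωB97M-V/def2-TZVP//B3LYP-D3(BJ)/def2-SVP in the gas phase, in electronic energy, between the minima at the two ends of the path. The step shows a -31.0 kcal/mol reaction energy at B3LYP-D3(BJ)/def2-SVP in the gas phase, in electronic energy, between the minima at the two ends of the path.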